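On seeing the two structures, the forecaster pictured a single ring closure in which both new bonds would be made in one motion. What is drawn supports the bookkeeping. Partner A is `CC(=O)[C:1]#[N+:7][O-:9]`, which bears C1, N7 and O9, and partner B is `C[C:5]#[C:3]C=O`, which bears C3 and C5. In partner A the carbon C1 carries an acetyl group and is joined through N7 to the terminal oxygen O9. In partner B the triple bond runs between C5, which carries a methyl group, and C3, which carries the aldehyde group. In the product `CC(=O)[c:1]1[n:7][o:9][c:3](C=O)[c:5]1C` the bond C1-C5 forms and the bond O9-C3 forms, so a five-membered ring of three carbons, one nitrogen and one oxygen appears.

The forecaster reasoned that the acetyl group would pull electron density out of partner A. It thought that the aldehyde group would polarise the triple bond and make C5 the more electrophilic carbon. With both partners depleted in this way, the forecaster judged that the orbital match should be poor, so the barrier should lie somewhat above that of a plain alkyne with the same kind of reagent. It also expected a price for ordering two molecules into a cyclic arrangement, counted from their weakly bound complex. For the geometry, the forecaster argued that the carbon-carbon contact should be the tighter of the two. The carbon-oxygen contact was expected to stay longer, and the forecaster thought that the conjugated aldehyde group would hold C3 back. The forecaster assumed that making an aromatic ring would release a great deal of energy, and it inferred that the saddle point should come early.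

Now to the computed geometry. At the saddle point the reacting atoms form a ring of five atoms, and the path runs in one stage. The optimised structure has C1-C5 at 2.19 Å at the transition state. On this distance, the forecast of 2.20 Å for C1-C5 came out 0.01 Å too long, which counts as a hit. For scale, the finished ring has C1-C5 at 1.44 Å at the product end of the path. The other contact comes out as O9-C3 at 2.45 Å at the transition state. The forecast of 2.55 Å for O9-C3 came out 0.10 Å too long, which counts as a hit. In the finished ring the calculation finds O9-C3 at 1.36 Å at the product end of the path.

Distances are one measure of how much bonding is there; bond orders are another. For what follows, by bond order is meant the Wiberg bond order in the IAO basis, by charge the IAO charge, at B3LYP-D3(BJ)/def2-SVP. The two contacts appear as C1-C5 with a bond order of 0.29 at the transition state and O9-C3 with a bond order of 0.15. The old multiple bonds can be read beside them: C5-C3 with a bond order of 2.48, C1-N7 with a bond order of 2.03 and N7-O9 with a bond order of 1.49. Put as a share of the whole journey, C1-C5 has made 23% of its change in bond order, and O9-C3 has made 13% of its change in bond order. As a single figure, on average the two forming bonds stand at 18% of their change in bond order. Concerning where the saddle point lies on the path, the blind forecast that the transition state would be early holds: this is an early transition state.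

How much charge passes between the two molecules at that point? The fragments carry a net charge of -0.01 e on partner A at the transition state and a net charge of 0.01 e on partner B at the transition state.

What remains is the energy. A word on conventions: energies are given in free energy (low modes after Grimme, 1 atm) at ωB97M-V/def2-TZVP//B3LYP-D3(BJ)/def2-SVP in the gas phase, unless something else is named, and a barrier is counted from the complex of the two partners. The closure of the ring ends in a reaction energy in free energy (low modes after Grimme, 1 atm) between the minima at the two ends of the path at ωB97M-V/def2-TZVP//B3LYP-D3(BJ)/def2-SVP in the gas phase that comes to -75.7 kcal/mol. A surrounding medium was also tried: going from the gas phase to the SMD (solvation model based on density) continuum model of toluene at B3LYP-D3(BJ)/def2-SVP, in electronic energy, raises the barrier, counted from the separated molecules, by 2.2 kcal/mol. Likewise, going from the gas phase to the SMD (solvation model based on density) continuum model of acetonitrile at B3LYP-D3(BJ)/def2-SVP, in electronic energy, raises the barrier, counted from the separated molecules, by 2.5 kcal/mol. The height of the climb depends on the method used, and keeping the structures of the saddle point and of the minima on both sides as B3LYP-D3(BJ)/def2-SVP gave them, the barrier in free energy (low modes after Grimme, 1 atm) above the complex of the two partners in the gas phase is 17.3 kcal/mol at B3LYP-D3(BJ)/def2-SVP, 17.5 kcal/mol at B3LYP/6-31G(d), 14.8 kcal/mol at B3LYP-D3(BJ)/6-31G(d), 17.3 kcal/mol at PBE0-D3(BJ)/def2-TZVP and 19.8 kcal/mol at ωB97M-V/def2-TZVP. On that last figure, the blind forecast of 20.0 kcal/mol for the barrier in free energy (low modes after Grimme, 1 atm) above the complex of the two partners at ωB97M-V/def2-TZVP//B3LYP-D3(BJ)/def2-SVP in the gas phase came out 0.2 kcal/mol too high, which counts as a hit.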